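`CC[C:7](=[O:4])/[C:2](F)=[C:3](/C)[O:8][SiH:1](C)C`

Fluorine sits on C2, a methyl group and the oxygen O8 sit on C3, an ethyl group and the oxygen O4 sit on C7, and O8 carries a silicon, Si1, with one hydrogen and two methyl groups: `CC[C:7](=[O:4])/[C:2](F)=[C:3](/C)[O:8][SiH:1](C)C>>CC/[C:7]([O:4][SiH:1](C)C)=[C:2](\F)[C:3](C)=[O:8]`.

The step drawn here, read from left to right, is a 1,5-shift of a silyl group between the two oxygens of a silyl enol ether of a 1,3-dicarbonyl compound.

What is the reactant? It is an open chain of five atoms between the two oxygens, running O4, C7, C2, C3, O8. C7 is a carbonyl carbon, double-bonded to O4 and joined by a single bond to C2. C2 and C3 share a carbon-carbon double bond, and O8 stands on C3 by a single bond. No atom on either side of the reaction carries a formal charge.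

What happens at silicon? The bond O8-Si1 breaks and the new bond O4-Si1 forms in the same step. Si1 keeps its hydrogen and both of its methyl groups.

What happens along the chain? C7-C2 rises to a double bond, and C3-O8 rises to a double bond. O4-C7 drops to a single bond, and C2-C3 drops to a single bond. These four bonds change order, and the bonds to the fluorine, the ethyl group and the methyl group on C3 stay as drawn.

What does the product hold that is new? O4 now links C7 to the silyl group, C2 bears its fluorine on the new carbon-carbon double bond, and C3 with O8 and its methyl group is an acetyl group on C2.

Barriers from the reactant at its lowest located minimum, in electronic energy, in the gas phase, on geometries optimised at B3LYP-D3(BJ)/def2-SVP. Between B3LYP-D3(BJ)/def2-SVP and ωB97M-V/def2-TZVP this step's barrier moves by +0.2 kcal/mol: from 9.6 kcal/mol to 9.8 kcal/mol. The class's own record, 49 steps computed alike: a median move of +0.1 kcal/mol, eight of ten from -0.5 kcal/mol to +0.5 kcal/mol: this step lies inside that span. A small median move, +0.1 kcal/mol: on a next step of this class computed alike allow for 0.6 kcal/mol around the barrier at B3LYP-D3(BJ)/def2-SVP with the median added: so near the sum came to the barrier at ωB97M-V/def2-TZVP in eight of ten or more of these steps. On this step itself 9.6 kcal/mol with the median added gives 9.7 kcal/mol, 0.1 kcal/mol from the 9.8 kcal/mol at ωB97M-V/def2-TZVP: within that allowance.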